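Student: How high is the barrier when dihydrogen adds across this amino epoxide with its imine arm, and how close could a forecast from the structures alone come?

Begin with what the forecaster could see, and what not. It had the drawn structures, the list of bonds that change, and the level and medium of the calculation to come. It had no energy, no length and no bond order. The reaction as drawn is `[H]/[N:7]=[CH:8]/[C:5]1(N)O[C:6]1(C)C.[H][H]>>C[CH:6](C)O/[C:5](N)=[CH:8]/[NH2:7]`, and partner A is `[H][H]`, which bears Ha and Hb, and partner B is `[H]/[N:7]=[CH:8]/[C:5]1(N)O[C:6]1(C)C`, which bears C5, C6, N7 and C8. In partner B a three-membered ring holds the oxygen, C5 and C6. C6 carries two methyl groups, C5 carries an amino group and the imine arm through C8 to N7. Read off the drawing, C6-Ha forms and N7-Hb forms, while Ha-Hb breaks and C6-C5 breaks. The product `CC(C)O/C(N)=C/N` has an isopropyl ether where the ring stood. At the saddle point the reacting atoms make a ring of six atoms.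

Now the reasoning. The forecaster reasoned that opening the small ring and building a conjugated alkene with nitrogen and oxygen substituents should make the product much more stable than the reactants. Against that, it expected a price for cleaving the very strong bond of dihydrogen. The forecaster argued that dihydrogen would offer no low-lying orbitals until it is stretched. It thought that the imine nitrogen should take up Hb readily and that the ring bond should give way easily, so the barrier was expected to stay costly yet to be eased by these two features. For the geometry, it expected Ha-Hb to be clearly stretched and C6-Ha to be still long. The forecaster pictured the ring bond as already loosened, and it guessed a central transition state.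

On to the calculation, geometry first. The optimised saddle point has a single imaginary frequency of 1333i cm-1. The new bond to carbon appears as C6-Ha at 1.55 Å at the transition state, against C6-Ha at 1.10 Å at the product end of the path. The blind forecast of 1.60 Å for C6-Ha at the transition state came out 0.05 Å too long, which counts as a hit. Dihydrogen starts with Ha-Hb at 0.76 Å at the reactant end of the path, and the saddle point has Ha-Hb at 0.99 Å at the transition state. For this second length, the forecast of 0.92 Å for Ha-Hb came out 0.07 Å too short, which counts as a hit. The other two bonds of the set show N7-Hb at 1.53 Å and C6-C5 at 1.97 Å.

How far has each bond come? A word on the measures: the charges are IAO charges and the bond orders are of Wiberg's kind, in the IAO basis. By these measures C6-C5 stands at 70% of its change in bond order at the transition state, whereas Ha-Hb stands at 49% of its change in bond order. For the two new bonds to hydrogen, C6-Ha stands at 43% of its change in bond order and N7-Hb stands at 39% of its change in bond order. As an overall figure, the four forming and breaking bonds have made 50% of their change in bond order on average. Regarding the place of the saddle point on the path: the blind forecast that the transition state would be central holds: the transition state is central. As for the sequence, along the path Ha-Hb lags behind C6-C5, and the path has a single stage.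

Now the energies, with their convention: unless something else is named, an energy here is an electronic energy at B3LYP-D3(BJ)/def2-SVP in the gas phase, and a barrier is counted from the complex of the two partners. The two ends of the path are linked by a reaction energy in electronic energy between the minima at the two ends of the path at B3LYP-D3(BJ)/def2-SVP in the gas phase that comes to -36.2 kcal/mol. Splitting the saddle point into its two partners, the electronic distortion energy of partner A at B3LYP-D3(BJ)/def2-SVP in the gas phase, 13.3 kcal/mol, is smaller than that of partner B, 49.1 kcal/mol. Set against these costs is an electronic interaction energy of -11.3 kcal/mol between the two distorted partners at the transition state at B3LYP-D3(BJ)/def2-SVP in the gas phase. Single points on the same structures give a 63.6 kcal/mol barrier in electronic energy above the complex of the two partners at M06-2X/def2-TZVP//B3LYP-D3(BJ)/def2-SVP in the gas phase, and also a 63.4 kcal/mol barrier in electronic energy above the complex of the two partners at ωB97M-V/def2-TZVP//B3LYP-D3(BJ)/def2-SVP in the gas phase. At the level of the geometry the climb comes out as a 53.3 kcal/mol barrier in electronic energy above the complex of the two partners at B3LYP-D3(BJ)/def2-SVP in the gas phase. The blind forecast of 31.0 kcal/mol for the barrier in electronic energy above the complex of the two partners at B3LYP-D3(BJ)/def2-SVP in the gas phase came out 22.3 kcal/mol too low.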